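The reaction `C[C@@H](O)C[NH:4][CH:1]=O>>C[C@@H](O)C[N:4]=[C:1]=O.[H][H]` requires one new bond, H4-H1, and the breaking of two, C1-H1 and N4-H4. What is called its class here: steps of two public data sets, computed anew, whose bonds form, break and change in order between the same elements and in the same pattern as this one's. The reactant is a formamide: C1 is the formyl carbon, bonded to H1, to N4 and, by a double bond, to an unlabelled oxygen. N4 carries three substituents: C1, H4 and a methylene carbon. That methylene carbon is bonded to a stereocentre bearing a hydroxyl group, a methyl group and a hydrogen atom. This side chain is drawn unchanged on both sides of the arrow, with the same configuration at the stereocentre, and the hydroxyl group has no part in the bonds that change. The two departing hydrogens stand on neighbouring atoms of the amide linkage: H1 on carbon and H4 on nitrogen, so each of these atoms gives up one hydrogen. No second reactant is drawn: one molecule gives two. At the saddle point the reacting atoms form a ring of four atoms: C1, H1, H4 and N4. N4-C1 rises to a double bond, and the organic product is the isocyanate `C[C@@H](O)C[N:4]=[C:1]=O`, in which C1 bears two double bonds, one to N4 and one to oxygen, and N4 bears the methylene carbon as its one remaining substituent. The second product is dihydrogen, `[H][H]`, held by the new H4-H1 bond. Electronic energies in the gas phase, barriers from the minimum at the reactant end of the path; both levels on geometries from B3LYP-D3(BJ)/def2-SVP. The barrier of this step: 87.2 kcal/mol at M06-2X/def2-TZVP; 86.4 kcal/mol at ωB97M-V/def2-TZVP; the move, -0.8 kcal/mol. Its class, 52 steps computed alike, has a median of -1.1 kcal/mol for that change, with eight of ten from -1.6 kcal/mol to -0.6 kcal/mol: this step lies inside that span. A next step of this class computed alike: its barrier at M06-2X/def2-TZVP plus the class's median, give or take 0.5 kcal/mol, is what to expect at ωB97M-V/def2-TZVP: it held in eight of ten or more of these steps. This step's own sum, 86.1 kcal/mol, misses its barrier at ωB97M-V/def2-TZVP by 0.3 kcal/mol: within the allowance; without the median added the miss is 0.8 kcal/mol; this step is one of the 52 steps counted.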